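The bonds to be made and broken, each named by its atom labels, are read from the labelled reaction `COC[C:2](COC)=[S+:8][O-:6].FC(F)(F)[C:7]#[C:4]C(F)(F)F>>COC[C:2]1(COC)[S:8][O:6][C:4](C(F)(F)F)=[C:7]1C(F)(F)F`. As drawn, from left to right, this step is a 1,3-dipolar cycloaddition of a sulfine (a thiocarbonyl oxide) to an alkyne. Two bonds form, C2-C7 and O6-C4, and no bond breaks as drawn. C2-S8 drops to a single bond, and the triple bond C7-C4 becomes a double bond. S8-O6 is drawn as a single bond on both sides of the arrow. In the sulfine, the three atoms C2, S8 and O6 form a chain: S8 carries a formal positive charge, O6 carries a formal negative charge, and the two ends of the chain, C2 and O6, are the atoms that gain a new partner. S8 gains none. C2 bears no hydrogen; its two other substituents are identical methoxymethyl groups, each attached through its methylene carbon. In the alkyne, C7 and C4 each bear one trifluoromethyl group and no hydrogen, and the molecule reads the same from either end. The methoxymethyl and trifluoromethyl groups keep all their own bonds as drawn. The product is a neutral five-membered ring of three carbons, one sulfur and one oxygen, with sulfur and oxygen adjacent. C2 now bears S8, C7 and both methoxymethyl groups on four single bonds. The ring double bond joins C7, which also bears C2 and a trifluoromethyl group, to C4, which also bears O6 and the other trifluoromethyl group. Gas phase, electronic energies, barriers from the complex of the two partners; the geometries come from B3LYP-D3(BJ)/def2-SVP. Counted from the separated molecules this step's barrier at B3LYP-D3(BJ)/def2-SVP is 0.9 kcal/mol: the two first bind to a complex 10.5 kcal/mol below them, and it is from that complex that the climb to the saddle point starts; so the barriers here count from it. Keep basis-set superposition in mind: with a double-zeta basis, partners that sit close use each other's basis functions, so the complex and the saddle point both come out a few kcal/mol too low relative to the separated molecules. Between B3LYP-D3(BJ)/def2-SVP and ωB97M-V/def2-TZVP this step's barrier moves by +6.6 kcal/mol: from 11.4 kcal/mol to 18.0 kcal/mol. For that change the class's median is +7.2 kcal/mol over 613 steps computed alike; eight of ten lie between +6.3 kcal/mol and +8.2 kcal/mol; this step lies inside that span. What to allow for on a next step of this class computed alike: 1.0 kcal/mol around the barrier at B3LYP-D3(BJ)/def2-SVP with the class's median added, as in eight of ten or more of these steps. For this step the sum is 18.6 kcal/mol and the barrier at ωB97M-V/def2-TZVP 18.0 kcal/mol: 0.6 kcal/mol apart, within the allowance; taken as it is, the barrier at B3LYP-D3(BJ)/def2-SVP misses that at ωB97M-V/def2-TZVP by 6.6 kcal/mol; this step is itself among the 613 steps counted.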